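Start with the groups on the reacting atoms in this reaction: `c1ccc([C:8]#[N+:1][S-:7])cc1.c1cc(C[C:2]#[CH:9])co1>>c1ccc(-[c:8]2[n:1][s:7][cH:9][c:2]2Cc2ccoc2)cc1`. On the left, C8 carries a phenyl ring and is triply bonded to N1, and N1 carries S7. N1 bears the positive formal charge and S7 the negative one. In the other molecule, C2 and C9 are the two carbons of a triple bond at the end of a chain. C9 carries a hydrogen, and C2 carries a methylene group that leads on to a furan ring.

What has to happen? Two bonds form, C8-C2 and S7-C9. So the phenyl-bearing carbon meets the inner alkyne carbon, and sulfur meets the terminal one. A five-membered ring closes that holds C8, N1, S7, C9 and C2, and the product carries no formal charges. The phenyl group ends up on C8, and the methylene group with its furan ring on the neighbouring C2.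

The step drawn here, read from left to right, is a 1,3-dipolar cycloaddition of a nitrile sulfide to an alkyne.

The saddle point and the minima on both sides were optimised at B3LYP-D3(BJ)/def2-SVP, and every other level you meet here is a single point on those geometries. So what are the open questions? How high is the barrier at the geometry's own level? How far does that number differ from level to level? And what reaction energy belongs to each level?

From here on, what follows is electronic energy at B3LYP-D3(BJ)/def2-SVP in the gas phase, with each barrier counted from the separated molecules, wherever nothing else is named. The calculation gives this step a barrier of 5.9 kcal/mol in electronic energy above the separated molecules at B3LYP-D3(BJ)/def2-SVP in the gas phase. For the whole reaction you have a reaction energy that comes to -78.4 kcal/mol in electronic energy between the separate, relaxed molecules of the two sides at B3LYP-D3(BJ)/def2-SVP in the gas phase.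

Three further levels remain, each a single point on the same geometries. Take them one basis set after another. The opening one gives a barrier of 10.3 kcal/mol in electronic energy above the separated molecules at M06-2X/6-31G(d)//B3LYP-D3(BJ)/def2-SVP in the gas phase. What shift is that? In electronic energy in the gas phase, the change from B3LYP-D3(BJ)/def2-SVP to M06-2X/6-31G(d)//B3LYP-D3(BJ)/def2-SVP raises the barrier, counted from the separated molecules, by 4.4 kcal/mol. For the two ends of the step, you now read a reaction energy that comes to -80.6 kcal/mol in electronic energy between the separate, relaxed molecules of the two sides at M06-2X/6-31G(d)//B3LYP-D3(BJ)/def2-SVP in the gas phase.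

Next comes a barrier of 10.3 kcal/mol in electronic energy above the separated molecules at M06-2X/6-311+G(d,p)//B3LYP-D3(BJ)/def2-SVP in the gas phase. And the shift here? In electronic energy in the gas phase, the change from B3LYP-D3(BJ)/def2-SVP to M06-2X/6-311+G(d,p)//B3LYP-D3(BJ)/def2-SVP raises the barrier, counted from the separated molecules, by 4.4 kcal/mol. The two ends of the step now stand at a reaction energy that comes to -77.4 kcal/mol in electronic energy between the separate, relaxed molecules of the two sides at M06-2X/6-311+G(d,p)//B3LYP-D3(BJ)/def2-SVP in the gas phase.

What about the remaining basis set? There you find a barrier of 12.3 kcal/mol in electronic energy above the separated molecules at M06-2X/def2-TZVP//B3LYP-D3(BJ)/def2-SVP in the gas phase. Set that against the geometry's own level: in electronic energy in the gas phase, the change from B3LYP-D3(BJ)/def2-SVP to M06-2X/def2-TZVP//B3LYP-D3(BJ)/def2-SVP raises the barrier, counted from the separated molecules, by 6.4 kcal/mol. The reaction closes the list with a reaction energy that comes to -77.4 kcal/mol in electronic energy between the separate, relaxed molecules of the two sides at M06-2X/def2-TZVP//B3LYP-D3(BJ)/def2-SVP in the gas phase.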